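What has to change in `[BH3-:5][NH3+:4].CCC[N:9]=[C:8](C)C>>[BH2:5][NH2:4].CCC[NH:9][CH:8](C)C`, and how high is the barrier of this step?

H4-N9 and H5-C8 have to form, H4-N4 and B5-H5 have to break, and C8-N9 drops to a single bond. As drawn, from left to right, this step is a transfer of two hydrogens from an amine borane to an imine.

Start with the amine borane, a boron joined to a nitrogen. B5 carries H5, two further hydrogens and a formal negative charge, while N4 carries H4, two further hydrogens and a formal positive charge. In the imine, N9 is doubly bonded to C8; N9 bears a propyl group, and C8 bears two methyl groups. The products are an aminoborane, in which B5 and N4 each bear two hydrogens and neither bears a formal charge, and a secondary amine, whose N9 now bears the former H4 and whose C8 now bears the former H5.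

On geometries from B3LYP-D3(BJ)/def2-SVP throughout: electronic energies in the gas phase, with barriers from the separated molecules. This step's barrier is 3.8 kcal/mol at B3LYP-D3(BJ)/def2-SVP and 11.1 kcal/mol at ωB97M-V/def2-TZVP: it moves by +7.3 kcal/mol. In its class the 122 steps computed alike have a median move of +7.8 kcal/mol; the middle eight tenths reach from +6.9 kcal/mol to +8.8 kcal/mol: this step lies inside that span. On a next step computed alike the B3LYP-D3(BJ)/def2-SVP barrier and the class's median together estimate the barrier that ωB97M-V/def2-TZVP would give, allowance 1.0 kcal/mol: among the steps counted the allowance covered eight of ten or more. Before anything is added, this step's two barriers stand 7.3 kcal/mol apart; adding the median gives 11.6 kcal/mol and leaves 0.5 kcal/mol: within the allowance. The 122 steps counted include this step.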